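The forecaster had the drawn structures to go on, along with the bonds that change, the level and the medium, and it had nothing from the calculation. It had no energy, no length and no bond order to lean on. The step in question is `C[C:6]1(C)[CH:4]=[C:1](c2ccoc2)[CH:5]=[CH:9][S:8]1>>C[C:6](C)=[CH:4]/[C:1](c1ccoc1)=[CH:5]\[CH:9]=[S:8]`. As drawn, from left to right, this step is a six-electron ring opening of a 2H-thiopyran, in which the bond from sulfur to the saturated ring carbon breaks, to an open-chain thiocarbonyl compound with a cis middle double bond.

Read the drawing atom by atom, as anyone at a desk would. The ring as drawn has six atoms, and sulfur is one of them. S8 is bonded to C6 on one side and to C9 on the other. C6 is the saturated carbon and carries two methyl groups. C4 links C6 to C1, C1 carries the furan ring, and C5 and C9 lead back to sulfur. In the reactant the double bonds sit at C4-C1 and C5-C9. S8-C6 breaks. S8-C9 rises to a double bond, and C6-C4 and C1-C5 each rise to a double bond as well, while C4-C1 and C5-C9 drop to a single bond.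

From these structures the forecaster reasoned toward an energy and a shape. The two methyl groups should make the bond from sulfur to C6 somewhat weak. The forecaster reasoned that the new carbon-sulfur π bond would be weak compared with the single bond lost. The open chain should therefore lie above the ring. An opening that climbs like this should have a late transition state that resembles the product. The carbon-sulfur bond would then be stretched far at that point. The forecaster concluded that the barrier would have to pay for a strong single bond and would get only a weak thiocarbonyl back. The forecaster guessed a figure for the stretched bond and another for the barrier.

Now the computed structures, starting with the bond that has to go. The calculation takes it from S8-C6 measuring 1.86 Å at the reactant end of the path to S8-C6 measuring 2.63 Å at the transition state. The forecast of 2.45 Å for S8-C6 came out 0.18 Å too short.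

The rest of the ring needs a yardstick as well. By bond order is meant the Wiberg bond order in the IAO basis, by charge the IAO charge, at B3LYP-D3(BJ)/def2-SVP. On that yardstick the saddle point has an S8-C6 bond order of 0.28 at the transition state, and S8-C6 has made 73% of its change in bond order. Around the ring, the same structure shows an S8-C9 bond order of 1.53 and a C6-C4 bond order of 1.47. The carbon chain has a C1-C5 bond order of 1.35, a C4-C1 bond order of 1.31 and a C5-C9 bond order of 1.41. The blind forecast that the transition state would be late holds: this is a late transition state.

The two ends of the breaking bond can be read by their charges too. The calculation has S8 with a charge of 0.16 e at the reactant end of the path, then S8 with a charge of -0.08 e at the transition state. The opposite end shows C6 with a charge of 0.00 e at the reactant end of the path, then C6 with a charge of 0.13 e at the transition state. The path runs in one stage.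

That leaves the energy, the thing a chemist planning this reaction asks about. For the energies, here the level is ωB97M-V/def2-TZVP//B3LYP-D3(BJ)/def2-SVP in the gas phase, energies are told in free energy (low modes after Grimme, 1 atm) and a barrier is measured from the reactant at its lowest located minimum, save where something else is named. The open-chain thiocarbonyl compound comes with a reaction energy of 14.3 kcal/mol at ωB97M-V/def2-TZVP//B3LYP-D3(BJ)/def2-SVP in the gas phase, in free energy (low modes after Grimme, 1 atm), between the reactant and the product, each at its lowest located minimum. The climb to the transition state comes to a barrier of 28.1 kcal/mol at ωB97M-V/def2-TZVP//B3LYP-D3(BJ)/def2-SVP in the gas phase, in free energy (low modes after Grimme, 1 atm), above the reactant at its lowest located minimum. The blind forecast of 30.0 kcal/mol for the barrier in free energy (low modes after Grimme, 1 atm) above the reactant at its lowest located minimum at ωB97M-V/def2-TZVP//B3LYP-D3(BJ)/def2-SVP in the gas phase came out 1.9 kcal/mol too high, which counts as a hit.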